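What exactly happens to the atoms in this step, and what can I read off the drawing?

Begin with the groups at the reacting atoms in `O=[C:8]=[CH:2]F.c1ccc(CC[CH:3]=[O:6])cc1>>O=[C:8]1[C@H:2](F)[C@H:3](CCc2ccccc2)[O:6]1`: in the fluoroketene on the left, C2 carries a fluorine and a hydrogen, and its neighbour C8 carries the terminal oxygen, while in the aldehyde C3 carries a hydrogen and a two-carbon chain ending in a phenyl ring, with O6 as its carbonyl oxygen.

As drawn, from left to right, this step is a [2+2] cycloaddition of a ketene with a carbonyl compound to a beta-lactone.

The left side holds these two separate molecules, and the right side holds one molecule, `O=[C:8]1[O:6][C@@H:3](CCc2ccccc2)[C@H:2]1F`, built around a four-membered ring of three carbons and one oxygen. Two bonds are new on the product side. C2-C3 forms between the fluorine-bearing carbon and the aldehyde carbon, and C8-O6 forms between the central ketene carbon and the aldehyde oxygen. C2-C8 drops to a single bond, and C3-O6 drops to a single bond. In the product, C8 is the carbonyl carbon of the ring, the fluorine stands on C2, and the phenylethyl chain stands on the neighbouring C3. Each of C2 and C3 is drawn with a defined configuration.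

A reaction energy is the difference between the separate, relaxed molecules of the two sides; both levels are run on one set of geometries, from B3LYP-D3(BJ)/def2-SVP; the comparison is of electronic energies in the gas phase.

For this step the calculation gives a reaction energy of -45.1 kcal/mol at M06-2X/def2-TZVP and of -46.2 kcal/mol at ωB97M-V/def2-TZVP: the reaction energy shifts by -1.1 kcal/mol.

Among the 383 steps counted for this class, shifts run from -2.2 kcal/mol to -1.2 kcal/mol in eight cases of ten, with a median of -1.7 kcal/mol; this step, one of those counted, lies over that span.

For a further step of this class, take 1.7 kcal/mol off its reaction energy at M06-2X/def2-TZVP to estimate the one at ωB97M-V/def2-TZVP, give or take 0.5 kcal/mol, that span's farthest reach from its median; the margin is on the shift between the two levels alone, not on how accurate either level is.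

For this step the rule yields -45.1 kcal/mol less 1.7 kcal/mol, that is -46.8 kcal/mol, against -46.2 kcal/mol at ωB97M-V/def2-TZVP; the difference, 0.6 kcal/mol, is outside the margin.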